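`[H]/[N:8]=[C:9](/N)[CH:4]=[C:5]=O`

C9 carries an amino group and stands double-bonded to N8, which bears one hydrogen. Next to C9 comes C4, with one hydrogen of its own; C4 is double-bonded to C5, and C5 is double-bonded in turn to an oxygen. The step as drawn is `[H]/[N:8]=[C:9](/N)[CH:4]=[C:5]=O>>N[C:9]1=[CH:4][C:5](=O)[NH:8]1`. By its class are meant the steps of two public data sets, computed anew, that share its pattern of bonds formed, broken and changed in order between the same elements.

What is the reactant? It is one open-chain molecule with no ring and no formal charge: an amidine whose central carbon, C9, also carries a ketene unit through C4. The atoms N8, C9, C4 and C5 stand in a row, with a double bond at each end of the row, C9-N8 and C4-C5, and the single bond C9-C4 between them. N8 and C5 are the two ends; the amino group on C9 and the oxygen on C5 are substituents on the row.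

Which bond is new? N8-C5 forms, between the two ends of the row. It is the one new bond of the step, and no bond breaks. The hydrogen on N8 stays on N8, and the hydrogen on C4 stays on C4.

What becomes of the double bonds? C4-C5 drops to a single bond. C9-C4 rises to a double bond. C9-N8 drops to a single bond. The carbon-oxygen double bond on C5 and the amino group on C9 stay as drawn. At the saddle point the reacting atoms form a ring of four atoms.

What is new in the product? The product `NC1=CC(=O)N1` is a cyclic amide with a ring of four atoms, and its ring carbon-carbon double bond bears the amino group.

Geometries from B3LYP-D3(BJ)/def2-SVP; on them electronic energies in the gas phase, barriers from the minimum at the reactant end of the path. At B3LYP/def2-SVP this step's barrier is 22.3 kcal/mol, at B3LYP-D3(BJ)/def2-SVP 22.1 kcal/mol: a move by -0.2 kcal/mol. The 261 steps of its class computed alike show -0.1 kcal/mol in the median for that change, eight of ten between -0.7 kcal/mol and +0.4 kcal/mol: this step lies inside that span. The class's median move, -0.1 kcal/mol, is small: what counts on a next step of this class computed alike is the allowance: the barrier at B3LYP/def2-SVP with the median added came within 0.6 kcal/mol of the barrier at B3LYP-D3(BJ)/def2-SVP in eight of ten or more of these steps. For this step the sum is 22.2 kcal/mol and the barrier at B3LYP-D3(BJ)/def2-SVP 22.1 kcal/mol: 0.1 kcal/mol apart, within the allowance; without the median added the miss is 0.2 kcal/mol; this step is itself among the 261 steps counted.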